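Let us start with what sits on the ring as drawn in `C[C:3]1=[CH:8][CH2:6][C@H:7]1C`. It is a four-membered ring of C3, C8, C6 and C7. C3 carries a methyl group and is joined to C8 by the double bond. C8 carries one hydrogen. C6 is the methylene of the ring, with two hydrogens. C7 carries the second methyl group and one hydrogen, and it is a stereocentre. So the two methyl groups stand on neighbouring carbons, C3 and C7, and C7 is also one end of the bond that breaks.

We write the step as `C[C:3]1=[CH:8][CH2:6][C@H:7]1C>>C/[C:3]([CH:8]=[CH2:6])=[CH:7]/C`. C6-C7 breaks. C6-C8 rises to a double bond, and C3-C7 rises to a double bond. C8-C3 drops to a single bond. The ring is gone in `[CH2:6]=[CH:8]/[C:3](C)=[CH:7]\C`, an open chain in which C6 is the terminal methylene and C7 keeps its methyl group.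

The forecaster pictured one pericyclic event in which C6-C7 would stretch and the two end carbons would rotate in the same sense. The forecaster mistakenly expected the methyl group on C7 to rotate outward, though the drawn Z product, with that methyl cis to the vinyl group, requires inward rotation. It reasoned that the outward rotation it had assumed should be the comfortable mode, so the barrier should be the normal one for a cyclobutene opening. The forecaster argued that the opening of the ring should release energy and that this should place the transition state somewhat before the midpoint. It reasoned that the twist of the two ends should keep the transition state from being very early, and it concluded that the transition state would be central. The forecaster reasoned that the electrons would reorganise in one concerted event with no intermediate, and it concluded that the path would run in one stage.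

Now we walk the path from the reactant end. To fix our terms, barriers are counted from the minimum at the reactant end of the path; unless something else is named they are given in electronic energy, in the gas phase, at B3LYP-D3(BJ)/def2-SVP. For the bonds, bond orders are Wiberg bond orders in the IAO basis.

The bond to watch is the one that breaks. On the climb we stop and look at the distance between C6 and C7: at 23% of the stretch of the path in which the bonds change the electronic energy at B3LYP-D3(BJ)/def2-SVP in the gas phase is 32.9 kcal/mol above the minimum at the reactant end of the path, with C6-C7 at 2.01 Å (bond order 0.82).

Where on this stretch does the top lie? The transition state comes at 45% of the stretch of the path in which the bonds change. The blind forecast that the transition state would be central holds: judged by how far the bond changes have come, the transition state is central.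

Now the height of that top. The calculation gives a barrier in electronic energy above the minimum at the reactant end of the path at B3LYP-D3(BJ)/def2-SVP in the gas phase that comes to 40.6 kcal/mol. Beside it we set a barrier in electronic energy above the minimum at the reactant end of the path at ωB97M-V/def2-TZVP//B3LYP-D3(BJ)/def2-SVP in the gas phase that comes to 43.4 kcal/mol. On the height of the saddle, the blind forecast of 33.0 kcal/mol for the barrier in electronic energy above the minimum at the reactant end of the path at B3LYP-D3(BJ)/def2-SVP in the gas phase lies 7.6 kcal/mol under the calculated value.

Past the top we return to the distance between C6 and C7: at 75% of the stretch of the path in which the bonds change the electronic energy at B3LYP-D3(BJ)/def2-SVP in the gas phase is 28.3 kcal/mol above the minimum at the reactant end of the path, with C6-C7 at 2.46 Å (bond order 0.22).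

For the shape of the whole path, the blind forecast that the path would run in one stage holds: along the path the bonds change in one stage.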